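The problem as it is set: take the step `[CH-:7]=[NH2+:4].CNC(C)/C=[CH:8]/C>>CNC(C)/C=[C:8](/C)[CH2:7][NH2:4]`, in which `[CH-:7]=[NH2+:4]` and `C/[CH:8]=C/C(C)NC` give the single product `CNC(C)/C=[C:8](/C)[CH2:7][NH2:4]`. How high is the barrier, and what are the lengths of C7-H8, C7-C8 and C8-H8 at the transition state? The convention is this: unless something else is named, an energy here is an electronic energy at B3LYP-D3/TZVP in the gas phase, and a barrier is counted from the separate reactants, each as the data set optimised it on its own. The energies are the RGD1 data set's own, at B3LYP-D3/TZVP; the set assigned the saddle point to this reaction with a trained classifier and reports no path followed from it at a DFT level; bond orders and charges are ours, at B3LYP-D3(BJ)/def2-SVP on the data set's geometries.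

The solution begins with the drawn structures. The small reactant has a carbon, C7, that carries one hydrogen and a formal negative charge, and it is double-bonded to N4, which carries two hydrogens and a formal positive charge. The other reactant is an alkene. Its carbon C8 bears a methyl group and the hydrogen H8, and the neighbouring alkene carbon is attached to a carbon that holds a methyl group and a methylamino group. In the product C7 sits between C8 and the amino group, and the former H8 is found on C7. So the C7-C8 bond forms, the C7-H8 bond forms, and the C8-H8 bond breaks. The three atoms C7, C8 and H8 make up a ring of three atoms at the transition state, and the alkene double bond is drawn unchanged on both sides.

What would one estimate from the structures alone? The forecaster pictured the small reactant as a carbene stabilised by its amino group. It reasoned that this stabilisation should make C7 reluctant to form two new bonds. The forecaster judged the vinylic bond to H8 to be a strong one, and it thought that the alkene's substituents would give the carbene no help. It therefore expected a barrier clearly above that of a plain methylene insertion but not a prohibitive one. On the geometry, the forecaster reasoned that the stabilised carbene should give a late transition state. It expected the breaking bond to hydrogen to be noticeably stretched. It expected the carbon-carbon distance to be long, since it thought that the carbon-carbon bond would be less far along than the hydrogen transfer.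

Now the barrier. For this case the calculation gives a barrier in electronic energy at B3LYP-D3/TZVP in the gas phase (above the separate reactants, each as the data set optimised it on its own) that comes to 23.4 kcal/mol. On the barrier height: the blind forecast of 23.0 kcal/mol for the barrier in electronic energy at B3LYP-D3/TZVP in the gas phase (above the separate reactants, each as the data set optimised it on its own) was 0.4 kcal/mol too low, which counts as a hit. The other side of the hill matters to anyone asking whether the step can run back. The calculation gives a -55.7 kcal/mol reaction energy in electronic energy at B3LYP-D3/TZVP in the gas phase (between the molecules of the two sides, each as the data set optimised it on its own). For the way back it gives a reverse barrier of 79.0 kcal/mol in electronic energy at B3LYP-D3/TZVP in the gas phase (above the product as the data set optimised it on its own).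

Next the three-atom ring at the saddle point. The calculated geometry shows lengths of 1.20 Å for C7-H8 and 2.25 Å for C7-C8 and 1.44 Å for C8-H8 at the transition state. On the carbon-carbon distance: the forecast of 2.15 Å for C7-C8 was 0.10 Å too short, which counts as a hit. On the breaking bond to hydrogen: the forecast of 1.32 Å for C8-H8 was 0.12 Å too short, which counts as a hit.

How far has each bond changed in that picture? A word on terms is needed here: by bond order is meant the Wiberg bond order in the IAO basis, by charge the IAO charge, at B3LYP-D3(BJ)/def2-SVP on the data set's geometries. On the two new bonds at C7: C7-H8 has made 68% of its change in bond order at the transition state, and C7-C8 has made 50% of its change in bond order. For the bond that breaks, C8-H8 has made 68% of its change in bond order. Comparing the hydrogen's new bond with the carbon-carbon bond, C7-H8 is further along than C7-C8 at the transition state. The link from C7 to nitrogen is worth a glance as well, and the calculation finds C7-N4 with a bond order of 1.35 at the transition state. As for where the saddle point stands overall, on average the three forming and breaking bonds stand at 62% of their change in bond order, and the transition state is late.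

Answer: a barrier of 23.4 kcal/mol in electronic energy at B3LYP-D3/TZVP in the gas phase (above the separate reactants, each as the data set optimised it on its own); C7-H8 at 1.20 Å and C7-C8 at 2.25 Å and C8-H8 at 1.44 Å at the transition state.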